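`CN(C)C(=O)C[C:6]1([F:1])[N:3]=[N:4]1>>CN(C)C(=O)C[C:6][F:1].[N:3]#[N:4]`

`COC(C[C:6]1([F:1])[N:3]=[N:4]1)OC>>COC(C[C:6][F:1])OC.[N:3]#[N:4]`

Taken from left to right as drawn, each of the two reactions is a loss of dinitrogen from a diazirine to a carbene.

One group separates the two structures: the dimethylcarbamoyl member carries a dimethylcarbamoyl group, a carbonyl carbon bearing a dimethylamino nitrogen, where the dimethoxymethyl member carries a dimethoxymethyl group, a carbon bearing two methoxy groups and one hydrogen. Each left-hand side is a single molecule with a three-membered ring of C6, N3 and N4, and a double bond between the two nitrogens. The ring carbon C6 holds F1 and a methylene carbon. Each right-hand side is two separate molecules: dinitrogen, made of N3 and N4, and a carbene in which C6 has two neighbours, F1 and that methylene carbon. The same bonds change in both members. C6-N3 and C6-N4 break, and the ring is gone. N3-N4 is a double bond on the left and a triple bond on the right; that third bond between the nitrogens is what the right-hand side has and the left-hand side lacks. The changed group stands on the methylene carbon on both sides. That carbon lies between the group and C6, and on the right-hand side the group belongs to the carbene.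

Right-hand side less left-hand side, taken between the separate, relaxed molecules of the two sides: that is either member's reaction energy; reaction energies are ranked with their signs, the more negative being the lower, and not ranked at 1.0 kcal/mol or less apart; the level B3LYP-D3(BJ)/def2-SVP and electronic energy are common to the four reaction energies; the same structures, those optimised in the gas phase, are used in both media.

In the gas phase the dimethylcarbamoyl member shows a reaction energy of 13.1 kcal/mol, the dimethoxymethyl member one of 14.9 kcal/mol: the dimethylcarbamoyl member is lower in reaction energy by 1.8 kcal/mol.

For the reaction energy in a conductor-like polarizable continuum model of acetonitrile the calculation returns 11.7 kcal/mol for the dimethylcarbamoyl member and 13.6 kcal/mol for the dimethoxymethyl member; the difference comes to 1.9 kcal/mol, and the lower value belongs to the dimethylcarbamoyl member.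

The difference, the dimethoxymethyl member's reaction energy less the dimethylcarbamoyl member's, is what a formal exchange would cost or give: the dimethoxymethyl member's reaction forwards together with the dimethylcarbamoyl member's backwards.

From the gas phase to the conductor-like model of acetonitrile, -1.4 kcal/mol is the shift of the dimethylcarbamoyl member's reaction energy and -1.3 kcal/mol that of the dimethoxymethyl member's; the difference reads +1.8 kcal/mol in the gas phase and +1.9 kcal/mol in the conductor-like model of acetonitrile and so changes by 0.1 kcal/mol.

For this class the count runs over 75 pairs, which draw on 57 reactions: one reaction energy shifts by 1.6 kcal/mol and a pair's difference by 0.3 kcal/mol (median sizes); in eight pairs out of ten the difference changes by 0.5 kcal/mol at most; a lower member is named in the gas phase in 55 pairs; in the conductor-like model of acetonitrile that member stays lower in 53, gives way in none, and the call is too close in 2; this pair was itself counted for the class.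

On a further pair from this class, the difference in the gas phase is kept as the estimate in the conductor-like model of acetonitrile, with 0.5 kcal/mol either way covering eight cases out of ten; the lower member stays the lower in 53 of 55 pairs that can be ranked; one reaction energy alone shifts by 1.6 kcal/mol in the median, at least double the 0.3 kcal/mol of a difference; agreement between the two settings is counted; the accuracy of the continuum model is a separate matter.

This pair's own difference changes by 0.1 kcal/mol between the two settings, within the rule's 0.5 kcal/mol; the dimethylcarbamoyl member stays the lower member, in the gas phase and in the conductor-like model of acetonitrile.

How often such an estimate holds was counted on some computed cases of the class; for further cases it may hold less often.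

The gas-phase reaction energies are better taken from ωB97M-V/def2-TZVP, which on the same geometries gives +6.9 kcal/mol for the dimethylcarbamoyl member and +8.4 kcal/mol for the dimethoxymethyl member.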